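We start with what the forecaster could see: the structures, the bonds that change, the level and the medium. What it could not see was any number from the calculation. Here is the step on the board: `C1C[C@@]2(C(=O)O[C@@H]3[C@H]2CC[C@@H:6]([C@:3]2([O:4][C:1](=[O:9])C)C=CC(O[C@]23C)=O)C)N=N1>>C[C:1](=[O:4])[OH:9].C1(C=C[C:3]2[C@@](C)(O1)[C@H]1[C@H]([C@]3(CCN=N3)C(=O)O1)CC[C:6]=2C)=O`. The drawing shows a loss of acetic acid from an acetate.

Let us read the left side slowly. C3 carries O4, and O4 is joined to C1, the carbonyl carbon of the acetate, whose carbonyl oxygen is O9. C3 is also bonded to an alkene carbon of the lactone ring, to the quaternary carbon that bears the ring oxygen of that lactone, and to C6. C6 bears H6 and a methyl group. Comparing the two sides, two bonds break, O4-C3 and C6-H6, and one forms, O9-H6. C1-O9 turns into a single bond, while C1-O4 and C3-C6 each rise to a double bond.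

The forecaster reasoned that O9 would pull H6 from C6 and that O4-C3 would break in the same act. It expected the loss of O4 from C3 to outpace the proton transfer, so the transition state should look like an ion pair with an acetate-like unit on a carbocation-like C3. The forecaster thought that a tertiary allylic C3 should stabilise that charge and lower the barrier. It reasoned that the lactone carbonyl would weaken the alkene's donation, and that the lactone oxygen on the neighbouring carbon would destabilise positive charge at C3. The forecaster concluded that these effects would roughly offset the allylic benefit. The conjugated tetrasubstituted double bond of the product should give some stabilisation felt partly at the saddle point. It reasoned that charge separation would find nothing to stabilise it in the gas phase, and it judged the barrier accordingly. It expected a stretched O4-C3 bond at the saddle point on a tertiary centre friendly to a cation. It expected C6-H6 to lengthen only moderately, with the proton mostly on carbon and moving toward O9.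

Now we turn to the calculation. A neural network potential named OrbMol v2 gave both geometries and energies. The potential approximates ωB97M-V in def2-TZVPD. Each electronic energy includes a correction from a small network taught on similar steps at the potential's target DFT level. For all that comes, values are gas-phase electronic energy, counted from the reactant-side minimum.

How high is the step? We read a 35.3 kcal/mol barrier. The blind guess of 37.0 kcal/mol for the barrier was 1.7 kcal/mol too high. The balance of the step is a reaction energy of -7.2 kcal/mol from one end of the path to the other, where the products lie together as one complex. A single initial conformer lies behind the barrier.

What do the bonds look like at the transition state? Wiberg bond orders were computed with GFN2-xTB. In the acetate unit we find a C1-O9 bond order of 1.43 at the saddle point beside a C1-O4 bond order of 1.48. The ring carbons show a C3-C6 bond order of 1.27. For the new bond to hydrogen we have an O9-H6 bond order of 0.25, with an O9-H6 length of 1.47 Å at the saddle. On the right of the board, acetic acid has O9-H6 of length 0.98 Å in the path's last minimum.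

Now the carbon-oxygen bond that breaks. We find an O4-C3 bond order of 0.21 at the saddle. On the board we set O4-C3 at 1.47 Å at the reactant end next to O4-C3 at 2.17 Å in the transition structure. The forecast of 2.30 Å for O4-C3 came out 0.13 Å too long.

That leaves the carbon-hydrogen bond at C6. We find a C6-H6 bond order of 0.54. Again we write C6-H6 at 1.09 Å at the reactant end of the path next to C6-H6 at 1.23 Å in the transition state. The forecast of 1.30 Å for C6-H6 turned out 0.07 Å too long. Zero-point energy is left out of the electronic energies, and a hydrogen moves in this step.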